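Two bonds have to be made in `C[C:6](Cl)=[C:7]=O.CC(C)[CH:9]=[O:4]>>CC(C)[C@H:9]1[C@@:6](C)(Cl)[C:7](=O)[O:4]1`: C6-C9 forms and C7-O4 forms. What has to be broken lies within two double bonds: C6-C7 drops to a single bond and C9-O4 drops to a single bond. As drawn, from left to right, this step is a [2+2] cycloaddition of a ketene with a carbonyl compound to a beta-lactone.

One partner, `C[C:6](Cl)=[C:7]=O`, is the ketene. C6 carries a methyl group and a chlorine atom beside its double bond to C7. C7 carries no group of that kind: its other double bond runs to an unlabelled oxygen atom, and this carbon-oxygen bond is drawn as a double bond on both sides of the arrow. The other partner, `CC(C)[CH:9]=[O:4]`, is an aldehyde, isobutyraldehyde. C9 is its carbonyl carbon and carries a hydrogen atom and an isopropyl group; O4 is its carbonyl oxygen and is bonded to C9 alone.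

Each new bond joins an atom of the ketene to an atom of the aldehyde. C6 is paired with the carbonyl carbon C9, and C7 with the carbonyl oxygen O4. In the product, `CC(C)[C@@H:9]1[O:4][C:7](=O)[C@:6]1(C)Cl`, these two new bonds close a four-membered ring of C6, C7, O4 and C9. C6 now bears four groups, counting the methyl group, the chlorine atom and its two ring neighbours, while C7 has become the ring's carbonyl carbon, bonded to O4. C6 and C9 are stereocentres in the product, which is drawn as one stereoisomer.

Counted from the separated molecules: electronic energies, gas phase, geometries from B3LYP-D3(BJ)/def2-SVP throughout. This step's barrier reads 16.3 kcal/mol at B3LYP-D3(BJ)/def2-SVP and 20.0 kcal/mol at ωB97M-V/def2-TZVP, a move by +3.7 kcal/mol. The class's own record, 357 steps computed alike: a median move of +4.8 kcal/mol, eight of ten from +3.5 kcal/mol to +6.6 kcal/mol: this step lies inside that span. The barrier at B3LYP-D3(BJ)/def2-SVP with the class's median added came within 1.8 kcal/mol of the barrier at ωB97M-V/def2-TZVP in eight of ten or more of these steps: allow for as much on a next step of the class. For this step the sum is 21.1 kcal/mol and the barrier at ωB97M-V/def2-TZVP 20.0 kcal/mol: 1.1 kcal/mol apart, within the allowance.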